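Start with the bonds made and broken in this step, `Cc1ccc([C:1]#[C:4][CH2:7][O:5][S@@:8](C)=O)cc1>>Cc1ccc([C:1](=[C:4]=[CH2:7])[S@:8](C)(=O)=[O:5])cc1`: C1-S8 forms and C7-O5 breaks. The step drawn here, read from left to right, is a [2,3] rearrangement of a propargyl sulfinate to an allenyl sulfone. Now read the drawing with care. In the reactant, C7 carries O5, O5 is joined to S8, and C1 is the alkyne carbon that bears the methylphenyl ring. Around the two main changes, C4-C7 rises to a double bond and O5-S8 rises to a double bond, while the triple bond C1-C4 becomes a double bond of the allene. At the transition state, the reacting atoms form a ring of five atoms.

How high is the barrier of this step? Is there one number for it, or several? And from which point do you count? Settle the convention first: what follows is electronic energy at ωB97M-V/def2-TZVP on geometries from B3LYP-D3(BJ)/def2-SVP in the gas phase wherever nothing else is named, with each barrier counted from the reactant at its lowest located minimum. The calculation finds a 34.4 kcal/mol barrier in electronic energy above the reactant at its lowest located minimum at ωB97M-V/def2-TZVP//B3LYP-D3(BJ)/def2-SVP in the gas phase.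

Now go from one kind of energy to the next. What does zero-point energy do? Going from electronic energy to electronic energy with zero-point energy at B3LYP-D3(BJ)/def2-SVP in the gas phase lowers the barrier, counted from the reactant at its lowest located minimum, by 1.5 kcal/mol. The barrier of this kind stands as a 32.9 kcal/mol barrier in electronic energy with zero-point energy above the reactant at its lowest located minimum at ωB97M-V/def2-TZVP//B3LYP-D3(BJ)/def2-SVP in the gas phase. Next comes enthalpy. Going from electronic energy to enthalpy at B3LYP-D3(BJ)/def2-SVP in the gas phase lowers the barrier, counted from the reactant at its lowest located minimum, by 1.7 kcal/mol. Here you have a 32.7 kcal/mol barrier in enthalpy above the reactant at its lowest located minimum at ωB97M-V/def2-TZVP//B3LYP-D3(BJ)/def2-SVP in the gas phase.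

And free energy? Going from electronic energy to free energy (harmonic, 1 atm) at B3LYP-D3(BJ)/def2-SVP in the gas phase moves the barrier, counted from the reactant at its lowest located minimum, by 0.0 kcal/mol, which counts as about the same. The step carries a 34.4 kcal/mol barrier in free energy (harmonic, 1 atm) above the reactant at its lowest located minimum at ωB97M-V/def2-TZVP//B3LYP-D3(BJ)/def2-SVP in the gas phase. What about the low modes? Going from electronic energy to free energy (low modes after Grimme, 1 atm) at B3LYP-D3(BJ)/def2-SVP in the gas phase moves the barrier, counted from the reactant at its lowest located minimum, by 0.9 kcal/mol, which counts as about the same. Treated that way, they give a 33.5 kcal/mol barrier in free energy (low modes after Grimme, 1 atm) above the reactant at its lowest located minimum at ωB97M-V/def2-TZVP//B3LYP-D3(BJ)/def2-SVP in the gas phase.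

The standard state of a free energy is the agreed pressure or concentration to which every species is referred. Refer the harmonic free energy to a concentration and you have a 34.4 kcal/mol barrier in free energy (harmonic, 1 M) above the reactant at its lowest located minimum at ωB97M-V/def2-TZVP//B3LYP-D3(BJ)/def2-SVP in the gas phase. With the Grimme treatment, the same standard state gives a 33.5 kcal/mol barrier in free energy (low modes after Grimme, 1 M) above the reactant at its lowest located minimum at ωB97M-V/def2-TZVP//B3LYP-D3(BJ)/def2-SVP in the gas phase.

From where is the barrier counted? So far every count has started from the same zero. The path has a starting point of its own. Here the step shows a 32.2 kcal/mol barrier in electronic energy above the minimum at the reactant end of the path at ωB97M-V/def2-TZVP//B3LYP-D3(BJ)/def2-SVP in the gas phase.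

Where does the step lead? The step shows a -12.9 kcal/mol reaction energy in electronic energy between the minima at the two ends of the path at ωB97M-V/def2-TZVP//B3LYP-D3(BJ)/def2-SVP in the gas phase. It also shows a 0.1 kcal/mol reaction energy in electronic energy between the minima at the two ends of the path at B3LYP-D3(BJ)/def2-SVP in the gas phase.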